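Student: How high is the barrier for this fragmentation, and what does its transition state look like?

The forecaster's first thought on seeing `O=C(O)CC(O)(O)CO` was that the step should be a fragmentation and a ring closure at once. Let us read the drawn structures ourselves before going on with that reasoning. The labelled reaction is `O[C:7](C[C:3](O)(O)[CH2:6][OH:8])=[O:4]>>O[C:7]1([OH:4])C[C:3]1(O)O.[O:8]=[CH2:6]`. C3 carries two hydroxyl groups and the hydroxymethyl carbon C6, whose oxygen O8 holds H8. One methylene group away sits the acid carbon C7 with its carbonyl oxygen O4. In the step C3-C6 breaks and O8-H8 breaks, so C6 and O8 leave as `[CH2:6]=[O:8]`. O4-H8 forms and C3-C7 forms, which closes a ring of three carbons, `OC1(O)CC1(O)O`. The six reacting atoms form a ring at the transition state.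

Now the forecast. The forecaster reasoned that the hydrogen would have to travel round that ring while C3 and C7 would be pressed toward a three-membered arrangement. It reasoned that the leaving fragment would still be partly attached during this closure. The forecaster judged that a small ring bearing four hydroxyl groups would be costly to build. The forecaster concluded that the climb should be very high. It expected a transition state that would look like the products. The new carbon-carbon contact should then be drawn in from a nonbonded separation, and the hydroxyl bond on O8 should be stretched with the hydrogen on its way to O4.

Then the calculation, geometry to begin with. At the reactant end it gives a C3-C6 distance of 1.54 Å at the reactant end of the path and an O8-H8 distance of 0.97 Å. The saddle point shows 1.95 Å for C3-C7 and 1.01 Å for O4-H8 and 2.29 Å for C3-C6 and 1.66 Å for O8-H8 at the transition state. For reference, the closed ring has a C3-C7 distance of 1.50 Å at the product end of the path, and the new hydroxyl group has an O4-H8 distance of 0.97 Å.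

How far has each bond come? A word on the scale: bond orders are Wiberg bond orders in the IAO basis and charges are IAO charges, at B3LYP-D3(BJ)/def2-SVP. For the hydrogen transfer, O8-H8 has made 86% of its change in bond order at the transition state, and O4-H8 has made 85% of its change in bond order. For the carbon skeleton, C3-C6 has made 65% of its change in bond order, and C3-C7 has made 40% of its change in bond order. Over all of them, on average the four forming and breaking bonds stand at 69% of their change in bond order. As for the course of the path, along the path the bonds change in one stage, and along the path O8-H8 changes before C3-C7.

Now the question of height needs a convention: energies are given in electronic energy at ωB97M-V/def2-TZVP//B3LYP-D3(BJ)/def2-SVP in the gas phase, unless something else is named, and a barrier is counted from the minimum at the reactant end of the path. The calculation gives an 86.0 kcal/mol barrier in electronic energy above the minimum at the reactant end of the path at ωB97M-V/def2-TZVP//B3LYP-D3(BJ)/def2-SVP in the gas phase. For the whole step it gives a reaction energy of 58.8 kcal/mol in electronic energy between the minima at the two ends of the path at ωB97M-V/def2-TZVP//B3LYP-D3(BJ)/def2-SVP in the gas phase.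

That leaves the guesses, one at a time. On the height: the blind forecast of 55.0 kcal/mol for the barrier in electronic energy above the minimum at the reactant end of the path at ωB97M-V/def2-TZVP//B3LYP-D3(BJ)/def2-SVP in the gas phase came out 31.0 kcal/mol too low. On the place of the saddle point: the blind forecast that the transition state would be late holds: the transition state is late. On the closing carbon-carbon contact: the blind forecast of 2.05 Å for C3-C7 at the transition state came out 0.10 Å too long, which counts as a hit. On the hydroxyl bond that gives up its hydrogen: the forecast of 1.25 Å for O8-H8 came out 0.41 Å too short.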